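The reactant `CC(=O)OC[C:7]1=[CH:10][CH:1]=[CH:8][CH2:6][S:4](=O)(=O)[CH2:3]1` is a ring of seven atoms that holds a sulfone group. Its sulfur, S4, is bonded to two methylene carbons, C3 and C6. C3 is attached to C7, which also carries the acetoxymethyl group and is doubly bonded to C10. C6 is attached to C8, which is doubly bonded to C1. The reaction as drawn is `CC(=O)OC[C:7]1=[CH:10][CH:1]=[CH:8][CH2:6][S:4](=O)(=O)[CH2:3]1>>CC(=O)OC[C:7](/[CH:10]=[CH:1]\[CH:8]=[CH2:6])=[CH2:3].O=[S:4]=O`. As drawn, from left to right, this step is a cheletropic loss of sulfur dioxide from a 2,7-dihydrothiepine 1,1-dioxide to a hexa-1,3,5-triene whose middle double bond is cis along the chain. The drawing can be read bond by bond. C6-S4 breaks and C3-S4 breaks, and the sulfur leaves with its two oxygens. C6-C8 rises to a double bond, C1-C10 rises to a double bond and C7-C3 rises to a double bond, while C8-C1 drops to a single bond and C10-C7 drops to a single bond.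

The forecaster reasoned that sulfur dioxide would be a good leaving fragment. It judged the two carbon-sulfur bonds to be weak beside carbon-carbon bonds. The acetoxymethyl group should leave the barrier nearly untouched. A seven-membered sulfone was expected to lose sulfur dioxide easily. The forecaster reasoned that relief of the ring and the conjugation of the triene would slightly outweigh the bonds lost, so that the reaction should release energy in electronic terms.

Barriers are counted from the reactant at its lowest located minimum; unless something else is named they are given in electronic energy, in the gas phase, at ωB97M-V/def2-TZVP//B3LYP-D3(BJ)/def2-SVP. The calculation gives a barrier of 39.0 kcal/mol in electronic energy above the reactant at its lowest located minimum at ωB97M-V/def2-TZVP//B3LYP-D3(BJ)/def2-SVP in the gas phase. The blind forecast of 30.0 kcal/mol for the barrier in electronic energy above the reactant at its lowest located minimum at ωB97M-V/def2-TZVP//B3LYP-D3(BJ)/def2-SVP in the gas phase came out 9.0 kcal/mol too low. The path has a starting point of its own, and from there the computed climb is a barrier of 39.0 kcal/mol in electronic energy above the minimum at the reactant end of the path at ωB97M-V/def2-TZVP//B3LYP-D3(BJ)/def2-SVP in the gas phase.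

Other functionals on the same geometries come next. Keeping the structures of the saddle point and of the minima on both sides as B3LYP-D3(BJ)/def2-SVP gave them, the barrier in electronic energy above the reactant at its lowest located minimum in the gas phase is 21.9 kcal/mol at B3LYP-D3(BJ)/def2-SVP, 36.4 kcal/mol at M06-2X/def2-TZVP, 35.9 kcal/mol at PBE0-D3(BJ)/def2-TZVP, 37.8 kcal/mol at ωB97X-D/def2-TZVP and 39.0 kcal/mol at ωB97M-V/def2-TZVP. The shifts can be taken one functional at a time. In electronic energy in the gas phase, the change from B3LYP-D3(BJ)/def2-SVP to M06-2X/def2-TZVP//B3LYP-D3(BJ)/def2-SVP raises the barrier, counted from the reactant at its lowest located minimum, by 14.5 kcal/mol. For the next functional, in electronic energy in the gas phase, the change from B3LYP-D3(BJ)/def2-SVP to PBE0-D3(BJ)/def2-TZVP//B3LYP-D3(BJ)/def2-SVP raises the barrier, counted from the reactant at its lowest located minimum, by 14.0 kcal/mol. Finally, in electronic energy in the gas phase, the change from B3LYP-D3(BJ)/def2-SVP to ωB97X-D/def2-TZVP//B3LYP-D3(BJ)/def2-SVP raises the barrier, counted from the reactant at its lowest located minimum, by 15.9 kcal/mol.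

Continuum solvent enters last. Going from the gas phase to a conductor-like polarizable continuum model of acetonitrile at B3LYP-D3(BJ)/def2-SVP, in electronic energy, raises the barrier, counted from the reactant at its lowest located minimum, by 1.1 kcal/mol, and going from the gas phase to the SMD (solvation model based on density) continuum model of acetonitrile at B3LYP-D3(BJ)/def2-SVP, in electronic energy, raises the barrier, counted from the reactant at its lowest located minimum, by 1.2 kcal/mol. The other solvent on hand comes next: going from the gas phase to a conductor-like polarizable continuum model of toluene at B3LYP-D3(BJ)/def2-SVP, in electronic energy, moves the barrier, counted from the reactant at its lowest located minimum, by 0.7 kcal/mol, which counts as about the same, and going from the gas phase to the SMD (solvation model based on density) continuum model of toluene at B3LYP-D3(BJ)/def2-SVP, in electronic energy, moves the barrier, counted from the reactant at its lowest located minimum, by 0.6 kcal/mol, which counts as about the same.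

What remains is where the step leads. The step closes with a reaction energy in electronic energy between the minima at the two ends of the path at ωB97M-V/def2-TZVP//B3LYP-D3(BJ)/def2-SVP in the gas phase that comes to 22.6 kcal/mol. The same path also carries a reaction energy in electronic energy between the minima at the two ends of the path at B3LYP-D3(BJ)/def2-SVP in the gas phase that comes to 13.9 kcal/mol. The step further has a reaction energy in electronic energy between the separate, relaxed molecules of the two sides at ωB97M-V/def2-TZVP//B3LYP-D3(BJ)/def2-SVP in the gas phase that comes to 26.2 kcal/mol. The blind forecast of -6.0 kcal/mol for the reaction energy in electronic energy between the separate, relaxed molecules of the two sides at ωB97M-V/def2-TZVP//B3LYP-D3(BJ)/def2-SVP in the gas phase came out 32.2 kcal/mol too low.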